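Let us start with what the two paths have in common. The same two molecules stand on the board for both: `COC(=O)C[C:7]#[N+:1][S-:9]` and `C/[CH:4]=[CH:5]/OC(F)(F)F`. In the left one, C7 is triply bonded to N1, N1 carries the formal plus charge and S9 the formal minus charge, and a methylene group links C7 to the methyl ester. In the right one, C4 and C5 share a double bond; C4 bears a methyl group and C5 bears the trifluoromethoxy group. The chain ends at C7 and S9 are the two atoms that take up new partners, and C4 and C5 are the two atoms they find. Each product contains a five-membered ring, made of one sulfur, one nitrogen and three carbons. Sulfur and nitrogen stay bonded throughout. The ester side chain stays on its carbon in both products. On either path two new bonds form, and C4-C5 drops to a single bond. C7-N1, drawn triple in the reactant, is drawn double in each product.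

The fork lies in the pairing. On one arrow, C7-C4 forms and S9-C5 forms, which places the oxygen-bearing ring carbon next to sulfur: `COC(=O)C[C:7]#[N+:1][S-:9].C/[CH:4]=[CH:5]/OC(F)(F)F>>COC(=O)C[C:7]1=[N:1][S:9][C@H:5](OC(F)(F)F)[C@H:4]1C`. We call this the trifluoromethoxy-bearing carbon at sulfur path. On the other arrow, C7-C5 forms and S9-C4 forms, and now the methyl-bearing ring carbon sits next to sulfur: `COC(=O)C[C:7]#[N+:1][S-:9].C/[CH:4]=[CH:5]/OC(F)(F)F>>COC(=O)C[C:7]1=[N:1][S:9][C@H:4](C)[C@H:5]1OC(F)(F)F`. This one is the trifluoromethoxy-bearing carbon at carbon path. The two products have the same atoms and the same ring size, and they differ in where the two substituents stand on it.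

Before we follow the arrows, one convention for the board: by bond order is meant the Wiberg bond order in the IAO basis, at B3LYP-D3(BJ)/def2-SVP. Now the open questions. How long are the new bonds at each transition state, and how far has each one come? How high is each barrier? Which path has the lower one, and by how much?

Take the trifluoromethoxy-bearing carbon at sulfur path. The optimised structure has C7-C4 at 2.19 Å and S9-C5 at 2.82 Å at the transition state of the trifluoromethoxy-bearing carbon at sulfur path. And how far have these two bonds come? C7-C4 has made 31% of its change in bond order, and S9-C5 has made 24% of its change in bond order.

Now we swap the pairings on the board, sending C5 to C7 and C4 to S9. Here the optimised structure has C7-C5 at 2.20 Å and S9-C4 at 2.74 Å at the transition state of the trifluoromethoxy-bearing carbon at carbon path. We put the same question on progress to this structure. C7-C5 has made 31% of its change in bond order, and S9-C4 has made 28% of its change in bond order.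

With both structures drawn, we can turn to the energies. Energies are given in electronic energy at ωB97M-V/def2-TZVP//B3LYP-D3(BJ)/def2-SVP in the gas phase, unless something else is named, and a barrier is counted from the separated molecules. Both paths leave from the same pair of molecules, and we can write their barriers side by side. Comparing the two, going from the trifluoromethoxy-bearing carbon at sulfur path to the trifluoromethoxy-bearing carbon at carbon path raises the barrier in electronic energy above the separated molecules at ωB97M-V/def2-TZVP//B3LYP-D3(BJ)/def2-SVP in the gas phase by 1.4 kcal/mol, from 9.8 kcal/mol to 11.2 kcal/mol. For our two arrows on the board, the trifluoromethoxy-bearing carbon at sulfur path is favoured over the trifluoromethoxy-bearing carbon at carbon path, of the paths computed.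

What sets the two transition states apart? We begin with where each one stands between its reactants and its product. In the calculation, the transition state is early in both paths. And the two ring products, how do they compare in energy? The reaction energy in electronic energy between the separate, relaxed molecules of the two sides at ωB97M-V/def2-TZVP//B3LYP-D3(BJ)/def2-SVP in the gas phase on the trifluoromethoxy-bearing carbon at sulfur path, -54.5 kcal/mol, and that on the trifluoromethoxy-bearing carbon at carbon path, -55.2 kcal/mol, are about the same. The two barriers have a second pair of values, and we write these beside the pair we already have. The barrier in electronic energy above the separated molecules at B3LYP-D3(BJ)/def2-SVP in the gas phase on the trifluoromethoxy-bearing carbon at carbon path, 4.5 kcal/mol, is higher than that on the trifluoromethoxy-bearing carbon at sulfur path, 2.9 kcal/mol.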